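`CC[C@@:7]1(c2ccc(Cl)cc2)[CH2:3][C:2](=O)[O:9]1`

The bonds to look for are C3-C2 and C7-O9, and both stand in the ring on the left of `CC[C@@:7]1(c2ccc(Cl)cc2)[CH2:3][C:2](=O)[O:9]1>>CC[C:7](c1ccc(Cl)cc1)=[CH2:3].O=[C:2]=[O:9]`. As drawn, from left to right, this step is a loss of carbon dioxide from a beta-lactone ([2+2] cycloreversion to an alkene).

The molecule on the left is a beta-lactone, and its four-membered ring holds three carbons and one oxygen. O9 is the ring oxygen, bonded to C2 on one side and to C7 on the other. C2 is the carbonyl carbon, with an oxygen outside the ring double-bonded to it. C3 is a methylene carbon that links C2 to C7. C7 bears an ethyl group and a para-chlorophenyl group beside its two ring bonds, and it is drawn as a stereocentre. Two bonds break: C3-C2 and C7-O9. Two molecules stand on the right. One is an alkene, in which C3-C7 rises to a double bond; C3 is now a methylene end, and C7 is a doubly bonded carbon that carries the ethyl and para-chlorophenyl groups, with no stereocentre drawn there. The other is carbon dioxide, in which O9-C2 rises to a double bond, and C2 stands between O9 and the former carbonyl oxygen.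

Only the level of the energy changes: the geometries are those of B3LYP-D3(BJ)/def2-SVP; reaction energies are differences between the separate, relaxed molecules of the two sides; the energies are electronic, in the gas phase. At M06-2X/def2-TZVP this step's reaction energy is -8.3 kcal/mol; at ωB97M-V/def2-TZVP it is -6.2 kcal/mol: the reaction energy shifts by +2.1 kcal/mol. Among the 172 steps counted for this class, shifts run from +1.2 kcal/mol to +2.3 kcal/mol in eight cases of ten, with a median of +1.9 kcal/mol; among those counted, this step lies inside that span. With a further step of this class in hand, its reaction energy at M06-2X/def2-TZVP plus 1.9 kcal/mol stands for the one at ωB97M-V/def2-TZVP; the margin is 0.7 kcal/mol, that span's farthest reach from its median; it is the shift's spread that the margin measures: how near either level comes to the true value is another matter. Worked on this step, -8.3 kcal/mol plus 1.9 kcal/mol makes -6.4 kcal/mol; the calculation at ωB97M-V/def2-TZVP has -6.2 kcal/mol, 0.2 kcal/mol away, inside the margin.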